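`CC(C)(C)[C:9]1=[CH:6][CH2:4]C[CH2:7]1`

A tert-butyl group sits on C9, the ring carbon next to the reacting atom C7, in the reaction as drawn: `CC(C)(C)[C:9]1=[CH:6][CH2:4]C[CH2:7]1>>CC(C)(C)[C:9]1=[CH:7]C[CH:4]=[CH:6]1.[H][H]`. As drawn, from left to right, this step is a loss of dihydrogen from a five-membered ring (a 1,4-elimination across the ring). The left side is a single molecule, `CC(C)(C)[C:9]1=[CH:6][CH2:4]C[CH2:7]1`, a cyclopentene whose double bond joins C9 to C6. C6 carries one hydrogen and is bonded to C4. C4 and C7 are ring methylene carbons, each bearing two hydrogens, and a third, unlabelled methylene carbon links them. Of these hydrogens, H4 stands on C4 and H7 on C7. The right side holds two molecules: `CC(C)(C)[C:9]1=[CH:7]C[CH:4]=[CH:6]1`, a cyclopentadiene with the tert-butyl group on C9, and dihydrogen, `[H][H]`. H4-H7 is the new bond of the product side. H4-C4 and C7-H7 are gone. C6-C9 drops to a single bond, while C4-C6 and C7-C9 each rise to a double bond. C4 and C7 each carry one hydrogen on the product side. By reaction energy is meant the difference between the separate, relaxed molecules of the two sides; one set of geometries, optimised at B3LYP-D3(BJ)/def2-SVP, serves both levels; electronic energies in the gas phase are used throughout. This step's reaction energy reads 30.8 kcal/mol at B3LYP/def2-SVP and 32.4 kcal/mol at B3LYP-D3(BJ)/def2-SVP, a shift of +1.6 kcal/mol. Among the 210 steps counted for this class, shifts run from +1.4 kcal/mol to +2.1 kcal/mol in eight cases of ten, with a median of +1.7 kcal/mol; this step is among those counted and lies inside that span. On a further step of the class, the class's rule gives that step's reaction energy at B3LYP-D3(BJ)/def2-SVP as the one at B3LYP/def2-SVP plus 1.7 kcal/mol; 0.4 kcal/mol is the margin (how far that span reaches from its median); what the margin covers is the shift's spread among the counted steps, not the error of either level. On this step: 30.8 kcal/mol plus 1.7 kcal/mol gives 32.5 kcal/mol; the calculation at B3LYP-D3(BJ)/def2-SVP has 32.4 kcal/mol, a gap of 0.1 kcal/mol, inside the margin.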